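I begin with what sits where. In `c1ccc([N-:8][N+:9]#[CH:5])cc1` a phenyl ring sits on N8. N8 bears the formal negative charge and N9, its neighbour, bears the formal positive charge. N9 is triple-bonded to C5, and C5 carries one hydrogen. So I have a chain of three atoms, C5, N9 and N8, with a phenyl ring at one end and a hydrogen at the other.

In `COC(=O)O[CH:7]=[CH2:6]` the double bond joins C7 and C6. C7 carries one hydrogen and the oxygen of a methyl carbonate group. C6 is a plain methylene end with two hydrogens.

Now I write the whole change down: `c1ccc([N-:8][N+:9]#[CH:5])cc1.COC(=O)O[CH:7]=[CH2:6]>>COC(=O)O[C@@H:7]1[CH:5]=[N:9][N:8](c2ccccc2)[CH2:6]1`. As drawn, from left to right, this step is a 1,3-dipolar cycloaddition of a nitrile imine to an alkene.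

I read the bonds off that drawing. Two bonds form, C5-C7 and N8-C6. The product holds a five-membered ring, and I walk round it: C5, N9, N8, C6, C7. The phenyl ring stays on N8, the carbonate oxygen stays on C7, and C5 keeps its hydrogen. C7-C6 drops to a single bond. C5-N9 stands as a triple bond on the left of the drawing and as a double bond on the right. I count the atoms on both sides, and every atom of the two reactants stays in the product.

I commit to following the path from the reactant end. The path runs in one stage. I fix my terms now. Here the level is B3LYP-D3(BJ)/def2-SVP in the gas phase, energies are told in electronic energy and a barrier is measured from the complex of the two partners, save where something else is named. Charges are IAO charges and bond orders are Wiberg bond orders in the IAO basis.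

I put my eye on the pair C5 and C7, and on the pair N8 and C6. 2% into the stretch of the path in which the bonds change, the electronic energy at B3LYP-D3(BJ)/def2-SVP in the gas phase stands at 6.2 kcal/mol above the complex of the two partners; C5-C7 is 2.70 Å long (bond order 0.06), N8-C6 is 2.69 Å long (0.05).

How high is the barrier? The calculation gives an 11.0 kcal/mol barrier in electronic energy above the complex of the two partners at B3LYP-D3(BJ)/def2-SVP in the gas phase, alongside a 12.6 kcal/mol barrier in electronic energy above the complex of the two partners at ωB97M-V/def2-TZVP//B3LYP-D3(BJ)/def2-SVP in the gas phase.

Where does the transition state lie? 32% of the stretch of the path in which the bonds change lies before the transition state.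

How far have the forming bonds come in bond order there? At the transition state the two forming bonds stand, on average, at 25% of their change in bond order; under 40% counts as early and over 60% as late, so it is early; the per cent of the stretch measures something else, the place on the way.

I read C5-C7 and N8-C6 at that spot. 32% into the stretch of the path in which the bonds change, the electronic energy at B3LYP-D3(BJ)/def2-SVP in the gas phase stands at 11.0 kcal/mol above the complex of the two partners; C5-C7 is 2.25 Å long (bond order 0.28), N8-C6 is 2.43 Å long (0.21).

At 32% of that stretch the path is not yet at its end: the energy there lies 67.1 kcal/mol above the minimum at the product end of the path. For the whole path I note a reaction energy that comes to -56.1 kcal/mol in electronic energy between the minima at the two ends of the path at B3LYP-D3(BJ)/def2-SVP in the gas phase.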